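Let us begin with what the forecaster could see: the structures, the bonds that change, the level and the medium. Every number of the calculation is hidden from it. We write the step on the board as `CO[C:4]1=[C:6]([Si](C)(C)C)[CH2:2][O:1][C:8](=O)[CH2:3]1>>CO[C:4]([C:6]([Si](C)(C)C)=[CH2:2])=[CH2:3].O=[C:8]=[O:1]`. As drawn, from left to right, this step is a retro-hetero-Diels-Alder loss of carbon dioxide from a 3,6-dihydro-2-pyranone to a diene.

We read the ring on the left atom by atom. It has six members: C4, C6, C2, O1, C8 and C3. C4 carries the methoxy group and C6 carries the trimethylsilyl group, and these two carbons share the ring double bond. C2 is a methylene joined to the ring oxygen O1. O1 is bonded to the carbonyl carbon C8, and C3 is the methylene between C8 and C4. Two bonds break, C2-O1 and C3-C8. C3-C4 and C6-C2 gain double-bond character, C4-C6 drops to a single bond, and O1-C8 rises to a double bond in carbon dioxide.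

Now we follow the forecaster from these structures. The forecaster reasoned from the substituents. It argued that stretching C2-O1 would put positive character on the allylic carbons C2, C6 and C4. The methoxy group on C4 should stabilise that charge, and the trimethylsilyl group on C6 should help as well. The negative character was expected to rest on the fragment that leaves as carbon dioxide. The forecaster concluded that C2-O1 should be stretched further than C3-C8, and it guessed a length for each of them. The forecaster thought that the methoxy push should ease the barrier. It reasoned that two bonds must break before the diene and carbon dioxide are complete, so the step should still cost energy. The forecaster guessed a single figure for the barrier from that. The forecaster pictured both bonds stretched and the new double bonds partly developed, and it concluded that the transition state would be central.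

Let us turn to the optimised structures and take the carbon-carbon bond of the ring. The calculation has C3-C8 at 1.52 Å at the reactant end of the path and C3-C8 at 1.68 Å at the transition state. The forecast of 2.05 Å for C3-C8 came out 0.37 Å too long. On the oxygen side of the ring we find C2-O1 at 1.44 Å at the reactant end of the path and C2-O1 at 2.23 Å at the transition state. The forecast of 2.20 Å for C2-O1 came out 0.03 Å too short, which counts as a hit.

Lengths are one measure, and we can also count bonds and charges. Charges are IAO charges and bond orders are Wiberg bond orders in the IAO basis, at B3LYP-D3(BJ)/def2-SVP. For the pair that breaks, the bond order of C2-O1 at the transition state, 0.26, is smaller than that of C3-C8, 0.71. Around the ring the saddle point has C3-C4 with a bond order of 1.17 at the transition state and C4-C6 with a bond order of 1.30. The remaining two on our list are C6-C2 with a bond order of 1.55 and O1-C8 with a bond order of 1.48. The ring oxygen shows a charge of -0.33 e on O1 at the reactant end of the path and a charge of -0.47 e on O1 at the transition state. The carbonyl carbon shows a charge of 0.52 e on C8 at the reactant end of the path and a charge of 0.52 e on C8 at the transition state.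

We can put the two breaking bonds on a common scale. C3-C8 stands at 25% of its change in bond order, and C2-O1 stands at 72% of its change in bond order. The two breaking bonds have made 49% of their change in bond order on average, with a synchronicity of 0.52 at the transition state. The blind forecast that the transition state would be central holds: the saddle point is central. C2-O1 is further along than C3-C8 at the transition state. The path has a single stage.

That leaves the energy, and we need the convention on the board. The level is ωB97X-D/def2-TZVP//B3LYP-D3(BJ)/def2-SVP in the gas phase and the energies are given in electronic energy, unless something else is named; a barrier is counted from the minimum at the reactant end of the path. For the overall step the calculation gives a -3.2 kcal/mol reaction energy in electronic energy between the minima at the two ends of the path at ωB97X-D/def2-TZVP//B3LYP-D3(BJ)/def2-SVP in the gas phase. The climb to the saddle point comes out as a barrier of 32.4 kcal/mol in electronic energy above the minimum at the reactant end of the path at ωB97X-D/def2-TZVP//B3LYP-D3(BJ)/def2-SVP in the gas phase. The blind forecast of 33.0 kcal/mol for the barrier in electronic energy above the minimum at the reactant end of the path at ωB97X-D/def2-TZVP//B3LYP-D3(BJ)/def2-SVP in the gas phase came out 0.6 kcal/mol too high, which counts as a hit.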